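`C[S:8]Cc1ccco1.C=CC[CH2:6][Cl:5]`

Start with what is drawn, and take nothing else on trust. S8 carries a methyl group and a methylene group that links it to a five-membered ring with one oxygen. C6 is a methylene carbon that bears Cl5 and a chain whose double bond lies one carbon away from C6. The step as drawn is `C[S:8]Cc1ccco1.C=CC[CH2:6][Cl:5]>>C=CC[CH2:6][S@+:8](C)Cc1ccco1.[Cl-:5]`. The step drawn here, read from left to right, is a bimolecular alkylation of a sulfide by an alkyl halide to a sulfonium salt. S8-C6 forms and C6-Cl5 breaks, and S8 ends up with a formal positive charge beside a free chloride.

From these structures one would expect S8 to attack C6 from the side opposite Cl5. The forecaster reasoned that C6 would behave like a plain primary chloride site. The forecaster judged the double bond too remote to help C6. It thought S8 a decent nucleophile toward saturated carbon. The forecaster reasoned that chloride as leaving group would raise the barrier somewhat. Both partial bonds should be present at once at the transition state, and the forecaster judged that the two bond changes would run together. The forecaster reasoned that charge must be created from neutral partners, so the transition state should be late. The path should pass a single transition state in one continuous stage, with no intermediate.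

Now the calculation. Unless something else is named, an energy here is an electronic energy at B3LYP-D3(BJ)/ma-def2-SVP (with p functions on hydrogen) in a conductor-like polarizable continuum model of acetonitrile, and a barrier is counted from the complex of the two partners; the geometries were optimised in that medium too. By bond order is meant the Wiberg bond order in the IAO basis.

What do S8-C6 and C6-Cl5 look like at a point near the start? At 5% of the stretch of the path in which the bonds change the electronic energy at B3LYP-D3(BJ)/ma-def2-SVP (with p functions on hydrogen) in a conductor-like polarizable continuum model of acetonitrile is 8.1 kcal/mol above the complex of the two partners, with S8-C6 at 2.94 Å (bond order 0.05), C6-Cl5 at 1.98 Å (0.85).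

And where does the transition state lie? The transition state lies at 45% of the stretch of the path in which the bonds change. What do S8-C6 and C6-Cl5 look like there? At 45% of the stretch of the path in which the bonds change the electronic energy at B3LYP-D3(BJ)/ma-def2-SVP (with p functions on hydrogen) in a conductor-like polarizable continuum model of acetonitrile is 17.3 kcal/mol above the complex of the two partners, with S8-C6 at 2.55 Å (bond order 0.36), C6-Cl5 at 2.42 Å (0.42). As for its position, the blind forecast that the transition state would be late does not hold: judged by how far the bond changes have come, the transition state is central.

How high is that transition state? The calculation arrives at a barrier in electronic energy above the complex of the two partners at B3LYP-D3(BJ)/ma-def2-SVP (with p functions on hydrogen) in a conductor-like polarizable continuum model of acetonitrile that comes to 17.3 kcal/mol. Beside it stands a barrier in electronic energy above the complex of the two partners at ωB97M-V/def2-TZVP//B3LYP-D3(BJ)/ma-def2-SVP (with p functions on hydrogen) in a conductor-like polarizable continuum model of acetonitrile that comes to 25.7 kcal/mol. The blind forecast of 25.0 kcal/mol for the barrier in electronic energy above the complex of the two partners at B3LYP-D3(BJ)/ma-def2-SVP (with p functions on hydrogen) in a conductor-like polarizable continuum model of acetonitrile came out 7.7 kcal/mol too high.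

Do S8-C6 and C6-Cl5 change together, or one after the other? The blind forecast that the two bonds would change together along the path has the numbers leaning against it: at the transition state they put the breaking of C6-Cl5 ahead of the forming of S8-C6, though not by enough on every measure for a firm call. On the shape of the path, the forecast that the path would run in one stage holds: the path runs in one stage.

Past the transition state, what has become of S8-C6 and C6-Cl5? At 97% of the stretch of the path in which the bonds change the electronic energy at B3LYP-D3(BJ)/ma-def2-SVP (with p functions on hydrogen) in a conductor-like polarizable continuum model of acetonitrile is 1.9 kcal/mol above the complex of the two partners, with S8-C6 at 2.00 Å (bond order 0.87), C6-Cl5 at 2.93 Å (0.04). At 97% of that stretch the path is not yet at its end: the energy there lies 8.1 kcal/mol above the minimum at the product end of the path. The calculation gives a reaction energy of -6.2 kcal/mol in electronic energy between the minima at the two ends of the path at B3LYP-D3(BJ)/ma-def2-SVP (with p functions on hydrogen) in a conductor-like polarizable continuum model of acetonitrile.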